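`CC(=O)c1ccc([C@H:7]2[CH:8]=[CH:9][CH2:4][S@:1](=O)[O:2]2)cc1`

A para-acetylphenyl group and one hydrogen sit on C7, the ring carbon bonded to O2, in the reactant of `CC(=O)c1ccc([C@H:7]2[CH:8]=[CH:9][CH2:4][S@:1](=O)[O:2]2)cc1>>CC(=O)c1ccc(/[CH:7]=[CH:8]/[CH:9]=[CH2:4])cc1.O=[S:1]=[O:2]`. The step drawn here, read from left to right, is a retro-hetero-Diels-Alder loss of sulfur dioxide from a sultine to a diene. The reactant is a six-membered ring of S1, O2, C7, C8, C9 and C4. C7 is a stereocentre, and the acetyl group of its aryl substituent stands para to the ring attachment. S1 is a second stereocentre: it bears O2, C4 and an oxygen outside the ring, drawn doubly bonded to sulfur. C4 is a methylene carbon bonded to S1 and C9. C8 and C9 each bear one hydrogen and share the carbon-carbon double bond of the ring. Two bonds break: C4-S1 and C7-O2. These are the two links between the carbon chain and the sulfur unit, and with them lost the ring opens into two molecules. C7-C8 rises to a double bond, C4-C9 rises to a double bond, and C8-C9 drops to a single bond. O2-S1 rises to a double bond. The organic product is a diene whose new double bonds are C7-C8, drawn trans, and C4-C9: C7 keeps the aryl group and one hydrogen, and C4 is now a terminal methylene carbon. The second product is sulfur dioxide, in which S1 bears O2 and the oxygen that stood outside the ring. The acetyl group and the benzene ring are drawn unchanged on both sides. Counted from the reactant at its lowest located minimum: electronic energies, gas phase, geometries from B3LYP-D3(BJ)/def2-SVP throughout. From B3LYP-D3(BJ)/def2-SVP to B3LYP-D3(BJ)/def2-TZVP this step's barrier goes from 15.6 kcal/mol to 10.8 kcal/mol: by -4.8 kcal/mol. Over 82 steps of the class, computed alike, that change has a median of -4.6 kcal/mol; its middle eight tenths run from -5.3 kcal/mol to -3.2 kcal/mol: this step lies inside that span. A next step of this class computed alike: its barrier at B3LYP-D3(BJ)/def2-SVP plus the class's median, give or take 1.4 kcal/mol, is what to expect at B3LYP-D3(BJ)/def2-TZVP: it held in eight of ten or more of these steps. This step's own sum, 11.0 kcal/mol, misses its barrier at B3LYP-D3(BJ)/def2-TZVP by 0.2 kcal/mol: within the allowance; taken as it is, the barrier at B3LYP-D3(BJ)/def2-SVP misses that at B3LYP-D3(BJ)/def2-TZVP by 4.8 kcal/mol; this step is one of the 82 steps counted. This step's barrier is better taken from ωB97M-V/def2-TZVP, which on the same geometries gives 21.3 kcal/mol.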